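How does this molecule reach its product, and what barrier belongs to the step?

Look at what sits on the reacting atoms in the drawing: `CC[N:5](C)/[CH:4]=[CH:7]\C(N)=O>>CC[N@@+:5]1(C)[C@@H:7](C(N)=O)[CH-:4]1`

What changes in this step is this: a carbon-nitrogen bond forms and a carbon-carbon double bond becomes a single bond; the class of this step holds steps that start from one molecule, taken from a public data set and computed anew, that share one pattern of such changes with it. For the class it counts which bonds change and which of them share an atom, nothing else in the molecule; no member has more than 10 non-hydrogen atoms.

The reactant is one open-chain molecule, an amide that carries a nitrogen on its carbon-carbon double bond. N5 is a neutral nitrogen with three single bonds: one to an ethyl group, one to a methyl group and one to C4. C4 carries one hydrogen beside its link to N5. C7, the partner of C4 in the double bond, carries one hydrogen and the primary amide group. In the reactant N5 and C7 are not bonded: C4 stands between them. In this step the N5-C7 bond forms, and C4-C7 drops to a single bond. At the saddle point N5, C4 and C7 form a ring of three atoms. New in the product are a closed ring through these same atoms, a formal positive charge on N5, which now bears four bonds, and a formal negative charge on C4. N5 and C7 are drawn there as stereocentres.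

The two barriers told here count from the minimum at the reactant end of the path; in this class one molecule passes through the saddle point; all at B3LYP-D3(BJ)/def2-SVP in the gas phase, the geometries and harmonic frequencies too. The zero-point energy is the vibrational energy left at absolute zero; the saddle point's share less the starting point's is added to the electronic barrier. With zero-point energy the barrier of this step reads 84.1 kcal/mol, in electronic energy 86.5 kcal/mol: they differ by the correction, -2.4 kcal/mol. Four in five of 77 counted steps of the class show a correction from -2.7 kcal/mol to -1.3 kcal/mol, median -2.0 kcal/mol; this step's correction lies inside that range. An estimate for a further step of the class: its electronic barrier with 2.0 kcal/mol taken off, give or take 0.7 kcal/mol; at least four counted steps in five bear that out. What the median correction gives here, 84.5 kcal/mol, misses the computed 84.1 kcal/mol by 0.4 kcal/mol: inside the margin.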